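`CC[C@@]1(C)C[C@:8]2(C)[N:7]=[CH:3][C@H:9]1[N:4]=[N:5]2`

Which bonds have to be made and broken between C8, N7, C3, C9, N4 and N5 in `CC[C@@]1(C)C[C@:8]2(C)[N:7]=[CH:3][C@H:9]1[N:4]=[N:5]2>>CC[C@@]1(C)C[C:8](C)=[N:7][CH:3]=[CH:9]1.[N:4]#[N:5]`, and what does the barrier of this step come to?

As drawn, from left to right, this step is a retro-Diels-Alder loss of dinitrogen from the bicyclic adduct of an azine and an alkene.

Two bonds break, C8-N5 and N4-C9, and no bond forms between atoms that were apart in the reactant. The reactant is a bicycle with C8 and C9 as its bridgeheads, joined by three bridges of two atoms each: N7 and C3, double-bonded to each other; N4 and N5, double-bonded to each other; and a carbon pair made of a methylene on C8 and a quaternary carbon on C9. That quaternary carbon bears an ethyl group and a methyl group. C8 bears a methyl group, and its other three bonds go to N7, N5 and the methylene. C9 bears a hydrogen, and its other three bonds go to C3, N4 and the quaternary carbon. C3 bears a hydrogen and stands between N7 and C9. C8, N7, C3, C9, N4 and N5 make up one six-membered ring of the drawn reactant, and C8-N5 and N4-C9 are the two bonds that tie the nitrogen pair to the carbon skeleton.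

Four further bonds of that ring change order. C8-N7 rises to a double bond, C9-C3 rises to a double bond, N5-N4 rises to a triple bond, and C3-N7 drops to a single bond.

What is new in `CC[C@]1(C)[CH:9]=[CH:3][N:7]=[C:8](C)C1` is a single six-membered ring of five carbons and N7 in place of the bicycle, with C8 bearing its methyl group and C9 and C3 bearing one hydrogen each. N4 and N5 leave as `N#N`, a separate molecule of dinitrogen.

Counted from the reactant at its lowest located minimum; in this class one molecule passes through the saddle point; all at B3LYP-D3(BJ)/def2-SVP, geometries and harmonic frequencies too, as an ideal gas at 298.15 K and 1 atm. From electronic to Gibbs free energy a barrier adds three changes: zero-point energy, thermal enthalpy, and entropy times minus the temperature. 8.0 kcal/mol in electronic energy, 5.9 kcal/mol in free energy: a correction of -2.1 kcal/mol. One molecule keeps its translation and nearly all its rotation: the entropy term alone comes to -0.5 kcal/mol. In the 214 reactions counted for this class the median correction is -2.2 kcal/mol, four in five from -2.4 kcal/mol to -1.9 kcal/mol; here it lies inside that range. Taking 2.2 kcal/mol off the electronic barrier of each of these reactions gave the one in free energy to within 0.3 kcal/mol in at least four cases in five: the margin to keep. 8.0 kcal/mol less 2.2 kcal/mol leaves 5.8 kcal/mol; computed: 5.9 kcal/mol; the gap, 0.1 kcal/mol, lies inside the margin.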